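What barrier does this step have in each of two kinds of calculation, where does the gap between them stand in the class of the step, and what is to be allowed for on a next step of that class?

The step is drawn as `CC(=O)[C:7](=[O:10])[NH2:9].C[CH2:3][OH:8]>>C[CH:3]=[O:8].CC(=O)[CH:7]([OH:10])[NH2:9]`. In ethanol, C3 carries a methyl group and the hydrogen H3, and O8 carries the hydrogen H8. In its partner, the amide of pyruvic acid, C7 carries the doubly bonded O10 and the amino nitrogen N9, and an acetyl group stands next to it.

What changes in this step is this: a carbon-hydrogen bond forms, a hydrogen-oxygen bond forms, a carbon-hydrogen bond breaks, a hydrogen-oxygen bond breaks, a carbon-oxygen single bond becomes a double bond and a carbon-oxygen double bond becomes a single bond; the class of this step holds steps that start from two molecules, taken from a public data set and computed anew, that share one pattern of such changes with it. The sorting looks at the changing bonds and at which of them share an atom, at nothing beyond in the molecules; the members hold up to 9 non-hydrogen atoms.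

Hydrogen H3 is transferred from C3 to C7: C3-H3 breaks and H3-C7 forms. Hydrogen H8 is transferred from O8 to O10: O8-H8 breaks and H8-O10 forms. C3-O8 rises to a double bond, and C7-O10 drops to a single bond. At the saddle point C3, H3, C7, O10, H8 and O8 form a ring of six atoms, and N9 lies outside it. Ethanol has become acetaldehyde, with C3 doubly bonded to O8. The new hydrogen on C7 and the new hydroxyl group at O10 make C7 a saturated carbon bearing both oxygen and nitrogen.

Geometries from B3LYP-D3(BJ)/def2-SVP; on them electronic energies in the gas phase, barriers from the separated molecules. This step's barrier is 36.7 kcal/mol at B3LYP/def2-SVP and 31.5 kcal/mol at B3LYP-D3(BJ)/def2-SVP: it moves by -5.2 kcal/mol. In its class, 30 steps computed alike, the same change comes to -4.2 kcal/mol in the median and to between -5.1 kcal/mol and -3.3 kcal/mol in eight of ten: this step lies under the lower end of that span. For a next step of this class computed alike, add the class's median to its barrier at B3LYP/def2-SVP and allow 0.9 kcal/mol either way for the barrier at B3LYP-D3(BJ)/def2-SVP: it held in eight of ten or more of these steps. This step's own barriers, 36.7 kcal/mol at B3LYP/def2-SVP and 31.5 kcal/mol at B3LYP-D3(BJ)/def2-SVP, differ by 5.2 kcal/mol; the sum with the median, 32.5 kcal/mol, is 1.0 kcal/mol off, outside the allowance. This step is one of the 30 steps counted.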